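How high is the barrier of this step, and how much does that number depend on the level of theory?

Let us begin with the drawing: `CC(=O)Oc1cccc([C:8]#[N+:6][S-:4])c1.Br[C:7]#[CH:2]>>CC(=O)Oc1cccc(-[c:8]2[n:6][s:4][c:7](Br)[cH:2]2)c1`. On the left, C8 carries a benzene ring, and that ring has an ester group attached through its oxygen at the meta position. C8 is triple-bonded to N6, N6 carries a formal positive charge, and its neighbour S4 carries a formal negative charge. In the partner, C7 bears a bromine, C2 bears a hydrogen, and a triple bond joins them. On the right, C8-C2 and S4-C7 are new bonds, so a ring closes. It has five atoms, namely C8, N6, S4, C7 and C2, with the bromine on C7 next to S4 and the benzene ring still on C8. C8-N6 and C2-C7, triple bonds on the left, are ring bonds on the right.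

The step drawn here, read from left to right, is a 1,3-dipolar cycloaddition of a nitrile sulfide to an alkyne.

The geometries come from B3LYP-D3(BJ)/def2-SVP: the saddle point and the minima on both sides were optimised there. Every other level in this answer is a single point on those geometries. So the questions are plain ones. How high is the saddle point above the separated molecules? When the energy is taken at another level, which way does the barrier shift, and by how much? First the convention: barriers are counted from the separated molecules; unless something else is named they are given in electronic energy, in the gas phase, at B3LYP-D3(BJ)/def2-SVP.

Take the shifts before the barriers themselves. Begin by changing the basis set alone and keeping the rest of the level. Set against B3LYP-D3(BJ)/def2-SVP, B3LYP-D3(BJ)/6-31G(d)//B3LYP-D3(BJ)/def2-SVP moves the barrier, counted from the separated molecules, by 0.1 kcal/mol, which counts as about the same, both in electronic energy in the gas phase. Now return to the basis set of the geometries and change the functional. Set against B3LYP-D3(BJ)/def2-SVP, PBE0-D3(BJ)/def2-SVP//B3LYP-D3(BJ)/def2-SVP moves the barrier, counted from the separated molecules, by 0.2 kcal/mol, which counts as about the same, both in electronic energy in the gas phase. A third functional comes next, on that same basis set. Set against B3LYP-D3(BJ)/def2-SVP, ωB97X-D/def2-SVP//B3LYP-D3(BJ)/def2-SVP raises the barrier, counted from the separated molecules, by 4.0 kcal/mol, both in electronic energy in the gas phase. The last case keeps this third functional and changes its basis set, and its shift is still counted from the level of the geometries. Set against B3LYP-D3(BJ)/def2-SVP, ωB97X-D/def2-TZVP//B3LYP-D3(BJ)/def2-SVP raises the barrier, counted from the separated molecules, by 6.3 kcal/mol, both in electronic energy in the gas phase.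

Now the barriers themselves, in the same order of levels. The reference comes first: the calculation gives a barrier in electronic energy above the separated molecules at B3LYP-D3(BJ)/def2-SVP in the gas phase that comes to 7.0 kcal/mol. The change of basis set leaves the step with a barrier in electronic energy above the separated molecules at B3LYP-D3(BJ)/6-31G(d)//B3LYP-D3(BJ)/def2-SVP in the gas phase that comes to 6.9 kcal/mol. For the second functional, there is a barrier in electronic energy above the separated molecules at PBE0-D3(BJ)/def2-SVP//B3LYP-D3(BJ)/def2-SVP in the gas phase that comes to 6.8 kcal/mol. The third functional, on the basis set of the geometries, comes with a barrier in electronic energy above the separated molecules at ωB97X-D/def2-SVP//B3LYP-D3(BJ)/def2-SVP in the gas phase that comes to 11.0 kcal/mol. The last level of the series carries a barrier in electronic energy above the separated molecules at ωB97X-D/def2-TZVP//B3LYP-D3(BJ)/def2-SVP in the gas phase that comes to 13.3 kcal/mol.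

Now the other end of the path. How does the energy of the product stand against that of the separated reactants at each level? The reference entry is a reaction energy of -85.1 kcal/mol in electronic energy between the separate, relaxed molecules of the two sides at B3LYP-D3(BJ)/def2-SVP in the gas phase. The change of basis set comes with a reaction energy of -86.2 kcal/mol in electronic energy between the separate, relaxed molecules of the two sides at B3LYP-D3(BJ)/6-31G(d)//B3LYP-D3(BJ)/def2-SVP in the gas phase. For the second functional, there is a reaction energy of -95.0 kcal/mol in electronic energy between the separate, relaxed molecules of the two sides at PBE0-D3(BJ)/def2-SVP//B3LYP-D3(BJ)/def2-SVP in the gas phase. The third functional has a reaction energy of -90.5 kcal/mol in electronic energy between the separate, relaxed molecules of the two sides at ωB97X-D/def2-SVP//B3LYP-D3(BJ)/def2-SVP in the gas phase. The series closes with a reaction energy of -88.1 kcal/mol in electronic energy between the separate, relaxed molecules of the two sides at ωB97X-D/def2-TZVP//B3LYP-D3(BJ)/def2-SVP in the gas phase.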